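I start with what is drawn. The reactant is `[CH2:3]=[CH:1]/[CH:4]=[CH:7]\[C@H:5](C)N(C)C(C)=O`. C5 is a saturated carbon. It bears a methyl group, the nitrogen of an N-methyl acetamide group, the hydrogen H5, and the chain carbon C7. From C7 the chain runs through C4 and C1 to C3, a terminal methylene end. The product is `C/C=C\C=C(/C)N(C)C(C)=O`.

Now the bookkeeping. H5-C5 breaks. H5-C3 forms, so C3 ends as a methyl group. C5-C7 rises to a double bond. C4-C1 rises to a double bond. C7-C4 drops to a single bond. C1-C3 drops to a single bond. The hydrogen goes from one end of the five-carbon chain to the other, and the two double bonds each move over by one position.

How high is the climb? The forecaster reasoned that the nitrogen on C5 should stabilise the partial positive character developing at the carbon that gives up its hydrogen. It thought that the saddle point would already feel some of the conjugation of the product, so that the barrier should lie below that of an unsubstituted pentadiene. The forecaster judged that the lowering would be limited because the acetyl carbonyl ties up the nitrogen lone pair. It expected the methyl group on C5 and the twisting of the amide to push the value back up somewhat.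

What of the reaction energy? The forecaster reasoned that the product should profit from a nitrogen lone pair conjugated with the diene and from more substituted double bonds. It thought that the cis arrangement and an amide forced out of alignment would take some of this back, and it expected a net release of energy.

I need a convention before any number: barriers are counted from the reactant at its lowest located minimum; unless something else is named they are given in electronic energy, in the gas phase, at ωB97M-V/def2-TZVP//B3LYP-D3(BJ)/def2-SVP. With that fixed, the calculation finds a barrier in electronic energy above the reactant at its lowest located minimum at ωB97M-V/def2-TZVP//B3LYP-D3(BJ)/def2-SVP in the gas phase that comes to 38.2 kcal/mol. On the height of the climb: the blind forecast of 31.0 kcal/mol for the barrier in electronic energy above the reactant at its lowest located minimum at ωB97M-V/def2-TZVP//B3LYP-D3(BJ)/def2-SVP in the gas phase came out 7.2 kcal/mol too low. The two sides of the step differ by a reaction energy in electronic energy between the separate, relaxed molecules of the two sides at ωB97M-V/def2-TZVP//B3LYP-D3(BJ)/def2-SVP in the gas phase that comes to -3.4 kcal/mol. The blind forecast of -6.0 kcal/mol for the reaction energy in electronic energy between the separate, relaxed molecules of the two sides at ωB97M-V/def2-TZVP//B3LYP-D3(BJ)/def2-SVP in the gas phase came out 2.6 kcal/mol too low.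

Next, the starting point of the count. The path itself ends in a minimum on the reactant side, and from there I get a barrier in electronic energy above the minimum at the reactant end of the path at ωB97M-V/def2-TZVP//B3LYP-D3(BJ)/def2-SVP in the gas phase that comes to 35.1 kcal/mol.

Then the level, on the same geometries: the barrier in electronic energy above the reactant at its lowest located minimum in the gas phase, always with the saddle point and the minima on both sides as optimised at B3LYP-D3(BJ)/def2-SVP, comes to 34.5 kcal/mol at B3LYP-D3(BJ)/def2-SVP, 32.0 kcal/mol at PBE0-D3(BJ)/def2-SVP, 36.0 kcal/mol at ωB97X-D/def2-SVP and 38.2 kcal/mol at ωB97M-V/def2-TZVP. Taken one change at a time, in electronic energy in the gas phase, the change from B3LYP-D3(BJ)/def2-SVP to PBE0-D3(BJ)/def2-SVP//B3LYP-D3(BJ)/def2-SVP lowers the barrier, counted from the reactant at its lowest located minimum, by 2.4 kcal/mol. For the other functional in the small basis, in electronic energy in the gas phase, the change from B3LYP-D3(BJ)/def2-SVP to ωB97X-D/def2-SVP//B3LYP-D3(BJ)/def2-SVP raises the barrier, counted from the reactant at its lowest located minimum, by 1.5 kcal/mol.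

The medium comes at the end. For the polar solvent, going from the gas phase to the SMD (solvation model based on density) continuum model of acetonitrile at B3LYP-D3(BJ)/def2-SVP, in electronic energy, moves the barrier, counted from the reactant at its lowest located minimum, by 0.4 kcal/mol, which counts as about the same. For the nonpolar one, going from the gas phase to the SMD (solvation model based on density) continuum model of toluene at B3LYP-D3(BJ)/def2-SVP, in electronic energy, moves the barrier, counted from the reactant at its lowest located minimum, by 0.0 kcal/mol, which counts as about the same.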